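How far does the barrier for moving this acetyl group from oxygen to nitrogen depend on the level of theory?

Let us begin with what the drawing tells us. In the reactant, `C/[N:6]=[C:1](/[O:8][C:7](C)=O)c1ccc(C(F)(F)F)cc1`, C1 carries a phenyl ring with a trifluoromethyl group in the para position. C1 is also bonded to two heteroatoms: N6 by a double bond and O8 by a single bond. N6 bears a methyl group, and O8 bears the acetyl group through its carbonyl carbon, C7. In the product, `C[C:7](=O)[N:6](C)[C:1](=[O:8])c1ccc(C(F)(F)F)cc1`, the methyl group is still on N6, but N6 now also holds C7, and O8 is a carbonyl oxygen on C1.

Two bonds are therefore directly exchanged. N6-C7 forms and O8-C7 breaks. In the same step, C1-O8 rises to a double bond and C1-N6 drops to a single bond.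

The saddle point and the minima on both sides were optimised at B3LYP-D3(BJ)/def2-SVP. Every other level here is a single point on those structures. What does each change of level do to the barrier, how high is the barrier at each level, and what does the reaction energy come to?

For the energies, the level is B3LYP-D3(BJ)/def2-SVP in the gas phase and the energies are given in electronic energy, unless something else is named; a barrier is counted from the reactant at its lowest located minimum.

We take the shifts ahead of the barriers, beginning with the dispersion term: at B3LYP-D3(BJ)/def2-SVP, in electronic energy, the D3(BJ) dispersion term moves the barrier, counted from the reactant at its lowest located minimum, by 0.3 kcal/mol, which counts as about the same. Now for a change of basis set alone: in electronic energy in the gas phase, the change from B3LYP-D3(BJ)/def2-SVP to B3LYP-D3(BJ)/def2-TZVP//B3LYP-D3(BJ)/def2-SVP moves the barrier, counted from the reactant at its lowest located minimum, by 0.6 kcal/mol, which counts as about the same. Next comes a different functional with a different basis set: in electronic energy in the gas phase, the change from B3LYP-D3(BJ)/def2-SVP to M06-2X/6-311+G(d,p)//B3LYP-D3(BJ)/def2-SVP raises the barrier, counted from the reactant at its lowest located minimum, by 4.3 kcal/mol. The remaining change brings in another functional and the triple-zeta basis set: in electronic energy in the gas phase, the change from B3LYP-D3(BJ)/def2-SVP to ωB97M-V/def2-TZVP//B3LYP-D3(BJ)/def2-SVP raises the barrier, counted from the reactant at its lowest located minimum, by 2.7 kcal/mol.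

How high, then, is the saddle point at each level? Keeping the structures of the saddle point and of the minima on both sides as B3LYP-D3(BJ)/def2-SVP gave them, the barrier in electronic energy above the reactant at its lowest located minimum in the gas phase is 17.6 kcal/mol at B3LYP-D3(BJ)/def2-SVP, 17.3 kcal/mol at B3LYP/def2-SVP, 18.2 kcal/mol at B3LYP-D3(BJ)/def2-TZVP, 21.9 kcal/mol at M06-2X/6-311+G(d,p) and 20.3 kcal/mol at ωB97M-V/def2-TZVP.

The remaining question concerns the two ends of the step. For the whole conversion of the reactant into the product, the calculation arrives at a -18.4 kcal/mol reaction energy in electronic energy between the separate, relaxed molecules of the two sides at B3LYP-D3(BJ)/def2-SVP in the gas phase. The next two levels give a -17.4 kcal/mol reaction energy in electronic energy between the separate, relaxed molecules of the two sides at B3LYP/def2-SVP//B3LYP-D3(BJ)/def2-SVP in the gas phase and a -16.0 kcal/mol reaction energy in electronic energy between the separate, relaxed molecules of the two sides at B3LYP-D3(BJ)/def2-TZVP//B3LYP-D3(BJ)/def2-SVP in the gas phase. The two remaining levels give a -16.8 kcal/mol reaction energy in electronic energy between the separate, relaxed molecules of the two sides at M06-2X/6-311+G(d,p)//B3LYP-D3(BJ)/def2-SVP in the gas phase and a -15.6 kcal/mol reaction energy in electronic energy between the separate, relaxed molecules of the two sides at ωB97M-V/def2-TZVP//B3LYP-D3(BJ)/def2-SVP in the gas phase.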